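Bonds to break, reading `COC(=O)[C:6]1=[CH:3][C@H:4]2C[C@@H](C(F)(F)C(F)(F)F)[C@@H:2]1[O:1][C:5]2=O>>COC(=O)[C:6]1=[CH:2][C@H](C(F)(F)C(F)(F)F)C[CH:4]=[CH:3]1.O=[C:5]=[O:1]` from left to right: C4-C5 and C2-O1. No new bond between separate atoms has to form. As drawn, from left to right, this step is a retro-Diels-Alder loss of carbon dioxide from the bicyclic adduct of a 2-pyrone and an alkene.

Reading the left side atom by atom: a six-membered carbon ring runs through C6, C3, C4, a methylene carbon, the carbon with the pentafluoroethyl group, and C2, then closes back on C6. The ester group stands on C6, and the ring double bond is C3-C6. A two-atom bridge spans this ring between C2 and C4: C2 carries O1, O1 is bonded to the carbonyl carbon C5, and C5 is bonded to C4. Cutting C4-C5 and C2-O1 frees that bridge as a unit, and C5 leaves with O1 and its carbonyl oxygen as `O=C=O`. What stays is the six-membered ring, `COC(=O)C1=C[C@H](C(F)(F)C(F)(F)F)CC=C1`, still holding the ester group and the pentafluoroethyl group.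

Bond orders will matter here, and the bond orders are of Wiberg's kind, in the IAO basis. Inside the ring the drawing has to rearrange. C3-C6 drops to a single bond. C4-C3 rises to a double bond. C6-C2 rises to a double bond as well. In the leaving fragment O1-C5 rises to a double bond.

Open points for later: where the transition state lies, how far the breaking bonds have come there, and whether they change together or one after the other.

Conventions for these notes: the level is B3LYP-D3(BJ)/def2-SVP in the gas phase and the energies are given in electronic energy, unless something else is named; a barrier is counted from the minimum at the reactant end of the path. The bonds to watch along the way are C4-C5 and C2-O1. In the calculation, at 26% of the stretch of the path in which the bonds change the electronic energy at B3LYP-D3(BJ)/def2-SVP in the gas phase is 24.7 kcal/mol above the minimum at the reactant end of the path, with C4-C5 at 1.60 Å (bond order 0.84), C2-O1 at 1.90 Å (0.63).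

Where does the transition state lie? The transition state lies at 51% of the stretch of the path in which the bonds change. The computed saddle point carries a barrier of 33.0 kcal/mol in electronic energy above the minimum at the reactant end of the path at B3LYP-D3(BJ)/def2-SVP in the gas phase. Beside it stands a barrier of 39.0 kcal/mol in electronic energy above the minimum at the reactant end of the path at ωB97M-V/def2-TZVP//B3LYP-D3(BJ)/def2-SVP in the gas phase.

How far have the two breaking bonds changed at that point? The two breaking bonds have made 55% of their change in bond order at the transition state, on average: by that measure (under 40% early, over 60% late) it is central; where it lies on the way, in per cent of the stretch, is another measure. Which of the two is further along there? C2-O1 is further along than C4-C5 at the transition state.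

Do the two bonds change together or one after the other? Along the path C2-O1 changes before C4-C5. C2-O1 is half changed at 39% of the stretch of the path in which the bonds change, and C4-C5 is half changed at 56% of that stretch. The path runs in one stage.

Once more the bonds to read are C4-C5 and C2-O1. Then, as computed, at 97% of the stretch of the path in which the bonds change the electronic energy at B3LYP-D3(BJ)/def2-SVP in the gas phase is 14.1 kcal/mol above the minimum at the reactant end of the path, with C4-C5 at 2.40 Å (bond order 0.08), C2-O1 at 2.41 Å (0.03). The point at 97% of that stretch is not the path's end: its energy stands 21.7 kcal/mol above the minimum at the product end of the path. For the whole step the calculation gives a reaction energy in electronic energy between the minima at the two ends of the path at B3LYP-D3(BJ)/def2-SVP in the gas phase that comes to -7.6 kcal/mol.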